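Student: What happens in this step, `CC[C:2]1=[CH:7][C:1](=[O:9])[C:10](=[O:6])[O:4]1>>CC[C:2]([CH:7]=[C:1]=[O:9])=[O:4].[C-:10]#[O+:6]`, and how close can reasoning from the structures alone come?

Tutor: The forecaster's first thought on seeing the structures was that this loss of carbon monoxide would be thermal but would not be spontaneous. As drawn, from left to right, this step is a loss of carbon monoxide from a furan-2,3-dione to an alpha-oxoketene. Let us read the drawing before going on. The reactant is a five-membered ring with one oxygen in it. O4 joins C2 to C10, the ethyl group stands on C2, and C2 and C7 share the ring's carbon-carbon double bond. C1 bears O9, C10 bears O6, and these two carbonyl carbons are bonded to each other. Two bonds break as drawn, O4-C10 and C10-C1, and both lie at C10. C10 leaves with O6, and the chain that stays runs from O4 through C2 and C7 to C1 and O9.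

The forecaster reasoned that O4-C10 was an ester-type single bond. It reasoned that stretching this bond would push electron density onto O4. The forecaster argued that this density would be relayed through C2 and C7 into the carbonyl at C1. The forecaster pictured C10-C1 as a weak link between two carbonyl carbons. It expected this bond to break as C1 relaxed into the linear ketene geometry. Both bonds should be lengthened at the transition state, with the carbon-carbon bond the longer of the two. The forecaster reasoned that the step must build up the product stabilization before the energy falls. The forecaster inferred a barrier from these two thoughts and that first one. A transition state midway along the path should go with them.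

Now to the calculation, and to the geometry first. The path runs in one stage. The saddle point on that path carries a single imaginary frequency of 289i cm-1. Of the stretching of the two breaking bonds in the imaginary mode, O4-C10 makes up 35%, and of the stretching of the two breaking bonds in the imaginary mode, C10-C1 makes up 65%.

Take the carbon-oxygen bond in the ring. The path begins with an O4-C10 distance of 1.39 Å at the reactant end of the path and reaches an O4-C10 distance of 2.06 Å at the transition state. The forecast of 1.85 Å for O4-C10 was 0.21 Å too short.

The carbon-carbon bond comes next. Its path begins with a C10-C1 distance of 1.56 Å at the reactant end of the path and reaches a C10-C1 distance of 2.05 Å at the transition state. The forecast of 2.00 Å for C10-C1 was 0.05 Å too short, which counts as a hit.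

Lengths tell one part of the story, and bond orders tell another. The charges are IAO charges and the bond orders are of Wiberg's kind, in the IAO basis, at B3LYP-D3(BJ)/def2-SVP. The saddle point has O4-C10 with a bond order of 0.26 at the transition state and C10-C1 with a bond order of 0.38. In the same structure the two carbonyl groups of the chain and the departing unit appear as O4-C2 with a bond order of 1.59, C1-O9 with a bond order of 1.93 and C10-O6 with a bond order of 2.38. The carbon backbone of the chain has C1-C7 with a bond order of 1.45 and C7-C2 with a bond order of 1.21.

How far have the two ring bonds come? O4-C10 has covered 75% of the way to its product bond order, and C10-C1 has covered 56% of the way to its product bond order. The two breaking bonds have made 65% of their change in bond order on average, with a synchronicity of 0.86 at the transition state. As to the place of the saddle point along the path, the blind forecast that the transition state would be central does not hold: the transition state is late.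

That leaves the energy. What follows is electronic energy at ωB97M-V/def2-TZVP on geometries from B3LYP-D3(BJ)/def2-SVP in the gas phase wherever nothing else is named, with each barrier counted from the reactant at its lowest located minimum. For the step as a whole the calculation gives a 13.5 kcal/mol reaction energy in electronic energy between the separate, relaxed molecules of the two sides at ωB97M-V/def2-TZVP//B3LYP-D3(BJ)/def2-SVP in the gas phase. For the climb itself, on the geometries optimised at B3LYP-D3(BJ)/def2-SVP, the saddle point's and those of the minima on both sides, the barrier in electronic energy above the reactant at its lowest located minimum in the gas phase comes to 27.0 kcal/mol at B3LYP-D3(BJ)/def2-SVP, 27.5 kcal/mol at M06-2X/6-311+G(d,p), 33.1 kcal/mol at PBE0-D3(BJ)/def2-SVP, 32.0 kcal/mol at ωB97X-D/def2-SVP and 27.5 kcal/mol at ωB97M-V/def2-TZVP. The blind forecast of 32.0 kcal/mol for the barrier in electronic energy above the reactant at its lowest located minimum at ωB97M-V/def2-TZVP//B3LYP-D3(BJ)/def2-SVP in the gas phase was 4.5 kcal/mol too high.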